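Student: Where along its path does this loss of dihydrogen from an alcohol reach its top, and what are the bonds doing there?

Let us begin with the drawn reactant, `N#CCCCO`, written with labels as `N#CCC[CH2:1][OH:7]`. C1 is the carbon that carries the hydroxyl group. It is bonded to O7, to H1, to a further hydrogen that stays where it is, and to a chain of two methylene groups that ends in the cyano group. O7 carries H7. The products are `[H][H]` and `N#CCC[CH:1]=[O:7]`. Reading one side against the other gives the list of changes. C1-H1 breaks. O7-H7 breaks. H7-H1 forms. O7-C1 rises to a double bond. The four atoms C1, H1, H7 and O7 make up a ring of four atoms at the transition state. The cyano group is separated from C1 by the two methylene groups.

What would one say from the structures alone? A forecaster who saw no number reasoned that the two hydrogens would have to meet across a tight four-membered arrangement with poor overlap, so it expected a very high barrier. It thought the cyano group would be too remote from C1 to matter and that the chain should act as an ordinary spacer. The forecaster pictured H1 as hydride-like and H7 as protic. It therefore expected C1-H1 to stretch first, and it expected O7-H7 to let go only once the new bond between the hydrogens was largely made. To the forecaster that should give a path in two stages through a single transition state. The forecaster assumed the step to be endothermic, so it expected a late transition state that would look like the products.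

Now we walk the computed path, and two conventions are needed. On energies: unless something else is named, an energy here is an electronic energy at B3LYP-D3(BJ)/def2-SVP in the gas phase, and a barrier is counted from the minimum at the reactant end of the path. On the bonds: charges are IAO charges and bond orders are Wiberg bond orders in the IAO basis.

Look at the four-atom ring close to the reactant end, and note the separation of the two hydrogens and the state of the bonds that still carry them: 3% into the stretch of the path in which the bonds change, the electronic energy at B3LYP-D3(BJ)/def2-SVP in the gas phase stands at 36.0 kcal/mol above the minimum at the reactant end of the path; H7-H1 is 1.47 Å long (bond order 0.01), C1-H1 is 1.22 Å long (0.90), O7-H7 is 1.00 Å long (0.76).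

Next we ask for the height of the top. The path passes over a barrier in electronic energy above the minimum at the reactant end of the path at B3LYP-D3(BJ)/def2-SVP in the gas phase that comes to 87.9 kcal/mol. A second treatment on the same geometry yields a barrier in electronic energy above the minimum at the reactant end of the path at ωB97M-V/def2-TZVP//B3LYP-D3(BJ)/def2-SVP in the gas phase that comes to 90.3 kcal/mol. On the height, the blind forecast of 85.0 kcal/mol for the barrier in electronic energy above the minimum at the reactant end of the path at B3LYP-D3(BJ)/def2-SVP in the gas phase was 2.9 kcal/mol too low.

Where does this top lie? In the calculation, the transition state comes at 43% of the stretch of the path in which the bonds change. Regarding its position, the blind forecast that the transition state would be late does not hold: judged by how far the bond changes have come, the transition state is central.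

Now turn to the sequence of the two bonds to hydrogen. For the carbon side, C1-H1 reaches half of its change at 38% of the stretch of the path in which the bonds change; for the oxygen side, O7-H7 reaches half of its change at 29% of that stretch. The blind forecast that C1-H1 would change before O7-H7 along the path is one that these numbers lean against: they put O7-H7 ahead, though not by enough on every measure for a firm call. As for the number of stages: the forecast that the path would run in two stages does not hold: along the path the bonds change in one stage.

Finally look at the product end, at the pair of hydrogens and at what still ties them to C1 and O7: 94% into the stretch of the path in which the bonds change, the electronic energy at B3LYP-D3(BJ)/def2-SVP in the gas phase stands at 47.7 kcal/mol above the minimum at the reactant end of the path; H7-H1 is 0.76 Å long (bond order 0.85), C1-H1 is 1.91 Å long (0.04), O7-H7 is 1.92 Å long (0.00).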